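The step is drawn as `CC[C:2]#[N+:9][O-:8].C[C:6](C1CC1)=[CH2:4]>>CC[C:2]1=[N:9][O:8][CH2:4][C@:6]1(C)C1CC1`. On the left, an ethyl group sits on C2, which is joined to N9, and N9 in turn carries O8. The drawing puts a formal positive charge on N9 and a formal negative charge on O8. In the other partner, C6 carries a methyl group and a cyclopropyl ring, while C4 is a bare methylene end. Neither group on C6 takes part in the bond changes as drawn, and the cyclopropyl ring stays intact on both sides.

The step drawn here, read from left to right, is a 1,3-dipolar cycloaddition of a nitrile oxide to an alkene.

Two bonds form, C2-C6 and O8-C4, and they close a ring of five atoms: C2, N9, O8, C4 and C6. The drawing thus pairs C2 with the substituted alkene carbon and O8 with the methylene end. C6-C4 drops to a single bond, C2-N9 drops from a triple to a double bond, and the formal charges are gone from the product. C6 ends up bonded to four carbons.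

How high is the barrier to this ring closure? From which starting point is that height counted? What becomes of the number when the same structures are taken to other levels?

Here the level is ωB97M-V/def2-TZVP//B3LYP-D3(BJ)/def2-SVP in the gas phase, energies are told in electronic energy and a barrier is measured from the separated molecules, save where something else is named. On that convention the step has a 17.3 kcal/mol barrier at ωB97M-V/def2-TZVP//B3LYP-D3(BJ)/def2-SVP in the gas phase, in electronic energy, above the separated molecules.

The same saddle point also carries a 22.5 kcal/mol barrier at ωB97M-V/def2-TZVP//B3LYP-D3(BJ)/def2-SVP in the gas phase, in electronic energy, above the complex of the two partners.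

How far apart do the two zeros lie at the level used for the geometries? Counted from the complex of the two partners the barrier in electronic energy at B3LYP-D3(BJ)/def2-SVP in the gas phase is 7.2 kcal/mol higher than counted from the separated molecules. One caution: in a basis of this size each partner borrows the other's basis functions once the two are close, which lowers the complex and the transition state by a few kcal/mol against the separated molecules (basis-set superposition).

The second variable is the level of theory, with the structures held fixed. On the geometries optimised at B3LYP-D3(BJ)/def2-SVP, the saddle point's and those of the minima on both sides, the barrier in electronic energy above the separated molecules in the gas phase comes to 12.7 kcal/mol at B3LYP-D3(BJ)/def2-SVP, 15.6 kcal/mol at B3LYP-D3(BJ)/def2-TZVP, 16.4 kcal/mol at ωB97X-D/def2-SVP and 17.3 kcal/mol at ωB97M-V/def2-TZVP.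

Each of the other levels can be set against the one that produced the geometries. In electronic energy in the gas phase, the change from B3LYP-D3(BJ)/def2-SVP to B3LYP-D3(BJ)/def2-TZVP//B3LYP-D3(BJ)/def2-SVP raises the barrier, counted from the separated molecules, by 2.9 kcal/mol. In the same way, in electronic energy in the gas phase, the change from B3LYP-D3(BJ)/def2-SVP to ωB97X-D/def2-SVP//B3LYP-D3(BJ)/def2-SVP raises the barrier, counted from the separated molecules, by 3.7 kcal/mol.

Where does the step lead? The path ends with a reaction energy of -41.4 kcal/mol at ωB97M-V/def2-TZVP//B3LYP-D3(BJ)/def2-SVP in the gas phase, in electronic energy, between the minima at the two ends of the path. The same path has a reaction energy of -33.1 kcal/mol at B3LYP-D3(BJ)/def2-SVP in the gas phase, in electronic energy, between the minima at the two ends of the path.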